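I look at the step as drawn: `C/[CH:7]=[CH:5]/OC(F)(F)F.N#Cc1cccc([C:10](=[O:3])[O:4][OH:2])c1>>C[C@H:7]1[C@H:5](OC(F)(F)F)[O:2]1.N#Cc1cccc([C:10]([OH:3])=[O:4])c1`. C5 carries the oxygen of the trifluoromethoxy group. C7 carries a methyl group. C5 and C7 share the double bond. On the other molecule, O2 holds H2 and is joined to O4, and O4 sits on C10. C10 also bears O3 as a carbonyl oxygen, and it is joined to a benzene ring with a cyano group.

The step drawn here, read from left to right, is an epoxidation of an alkene by a peracid (the Prilezhaev reaction).

Now I commit to the bond changes. C7-O2 and C5-O2 form, and O2 bridges C7 and C5 in the product. O2-O4 breaks. O2-H2 breaks, and H2-O3 forms. C7-C5 drops to a single bond. C10-O3 drops to a single bond. O4-C10 gains double-bond character.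

I take the saddle point and the minima on both sides from optimisation at B3LYP-D3(BJ)/def2-SVP. Every other level is a single point on those geometries. Two questions stay open. How high is the saddle point? How far does that number differ from level to level?

The setting, unless another is named: electronic energy, B3LYP-D3(BJ)/def2-SVP, the gas phase; a barrier is measured from the separated molecules. I start at home, with a barrier of 12.0 kcal/mol above the separated molecules, in electronic energy at B3LYP-D3(BJ)/def2-SVP in the gas phase. The step as a whole comes to a reaction energy of -53.4 kcal/mol between the separate, relaxed molecules of the two sides, in electronic energy at B3LYP-D3(BJ)/def2-SVP in the gas phase.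

Now I step to B3LYP/6-31G(d), the name that opens like the geometry's own. The saddle point stands at a barrier of 14.7 kcal/mol above the separated molecules, in electronic energy at B3LYP/6-31G(d)//B3LYP-D3(BJ)/def2-SVP in the gas phase. The step as a whole comes to a reaction energy of -51.5 kcal/mol between the separate, relaxed molecules of the two sides, in electronic energy at B3LYP/6-31G(d)//B3LYP-D3(BJ)/def2-SVP in the gas phase. I note the shift: going from B3LYP-D3(BJ)/def2-SVP to B3LYP/6-31G(d)//B3LYP-D3(BJ)/def2-SVP, in electronic energy in the gas phase, raises the barrier, counted from the separated molecules, by 2.7 kcal/mol.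

I move on to PBE0-D3(BJ)/def2-SVP, with the same basis set as the geometry's level. Here I find a barrier of 15.5 kcal/mol above the separated molecules, in electronic energy at PBE0-D3(BJ)/def2-SVP//B3LYP-D3(BJ)/def2-SVP in the gas phase. For the two sides I write down a reaction energy of -58.8 kcal/mol between the separate, relaxed molecules of the two sides, in electronic energy at PBE0-D3(BJ)/def2-SVP//B3LYP-D3(BJ)/def2-SVP in the gas phase. Again the shift: going from B3LYP-D3(BJ)/def2-SVP to PBE0-D3(BJ)/def2-SVP//B3LYP-D3(BJ)/def2-SVP, in electronic energy in the gas phase, raises the barrier, counted from the separated molecules, by 3.5 kcal/mol.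

Next on my list is M06-2X/6-31G(d). The calculation has a barrier of 24.1 kcal/mol above the separated molecules, in electronic energy at M06-2X/6-31G(d)//B3LYP-D3(BJ)/def2-SVP in the gas phase. Beside it I put a reaction energy of -58.9 kcal/mol between the separate, relaxed molecules of the two sides, in electronic energy at M06-2X/6-31G(d)//B3LYP-D3(BJ)/def2-SVP in the gas phase. I record the shift: going from B3LYP-D3(BJ)/def2-SVP to M06-2X/6-31G(d)//B3LYP-D3(BJ)/def2-SVP, in electronic energy in the gas phase, raises the barrier, counted from the separated molecules, by 12.1 kcal/mol.

One name remains, ωB97X-D/def2-TZVP. I read a barrier of 23.1 kcal/mol above the separated molecules, in electronic energy at ωB97X-D/def2-TZVP//B3LYP-D3(BJ)/def2-SVP in the gas phase. The two sides stand at a reaction energy of -56.2 kcal/mol between the separate, relaxed molecules of the two sides, in electronic energy at ωB97X-D/def2-TZVP//B3LYP-D3(BJ)/def2-SVP in the gas phase. The shift closes my list: going from B3LYP-D3(BJ)/def2-SVP to ωB97X-D/def2-TZVP//B3LYP-D3(BJ)/def2-SVP, in electronic energy in the gas phase, raises the barrier, counted from the separated molecules, by 11.1 kcal/mol.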